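In `[CH3:6][OH:7].COC(=O)c1ccc(/[CH:3]=[N:2]/C)cc1>>[CH2:6]=[O:7].COC(=O)c1ccc([CH2:3][NH:2]C)cc1` the bonds to be made are H6-C3 and H7-N2, and the bonds to be broken are H6-C6 and O7-H7. As drawn, from left to right, this step is an uncatalysed transfer of two hydrogens from an alcohol to an imine.

Take the alcohol to begin with. It is methanol, `[CH3:6][OH:7]`. C6 carries three hydrogens, one of them named H6, and it is joined to O7, which carries H7. C6 bears no carbon group at all, only its hydrogens and O7, and O7 bears nothing beyond C6 and H7. So the two reacting atoms of this partner have no substituent to speak of.

The other partner is the imine `C/[N:2]=[CH:3]/c1ccc(C(=O)OC)cc1`. C3 is the imine carbon. It carries one hydrogen of its own, and it is joined directly to a benzene ring. N2 is the imine nitrogen. It carries a methyl group and has no hydrogen on it as drawn. The ring is para-substituted: the ring carbon opposite the one that holds C3 bears a methyl ester group. That ester group sits on the ring, across from C3, and it is attached to neither of the two reacting atoms.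

Now follow the hydrogens from one side of the arrow to the other. H6 stands on C6 on the left and on C3 on the right, so it goes from carbon to carbon. H7 stands on O7 on the left and on N2 on the right, so it goes from oxygen to nitrogen. That makes two bonds that form and two that break. Two further bonds change their order: C6-O7 rises to a double bond, and C3-N2 drops to a single bond.

The products read straight off the drawing. One is formaldehyde, `[CH2:6]=[O:7]`, where C6 keeps its two unnamed hydrogens and is doubly bonded to O7. The other is the secondary amine `C[NH:2][CH2:3]c1ccc(C(=O)OC)cc1`. Here C3 is a methylene group between the benzene ring and N2, holding the former H6 beside its original hydrogen, and N2 carries the methyl group, C3 and the former H7. The ring and the ester group are drawn the same on both sides.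

At B3LYP-D3(BJ)/def2-SVP in the gas phase: electronic energies, counted from the complex of the two partners; a bond's progress is the share made of its change in Wiberg bond order between the path's two ends. 34.8 kcal/mol up to the saddle point, +7.9 kcal/mol from end to end of the path. The saddle point has H6-C3 at 1.53 Å (bond order 0.34), H7-N2 at 1.10 Å (bond order 0.67), H6-C6 at 1.29 Å (bond order 0.57) and O7-H7 at 1.47 Å (bond order 0.22).

The 38 steps of its class, computed alike, have a median of 52% for how far the four forming and breaking bonds have come at the saddle point, and eight of ten lie between 49% and 56%; here it is 56% on the mean: this step lies at the upper edge of that span, within a point of its end. Halved at the median of their reaction energies, +2.2 kcal/mol, these steps show a median of 50% at the saddle points of the less uphill half and of 53% in the other half: in this class the bonds have come less far at the saddle points of the less uphill steps; this step is of the more uphill half. Taken class by class, 116 classes computed alike: the classes' saddle points lie at a median of 27% in the third with the most downhill median reaction energies (-107.7 kcal/mol to -31.9 kcal/mol), 40% in the middle third, 51% in the third at the uphill end (-6.0 kcal/mol to +37.8 kcal/mol); this step's class, at +2.2 kcal/mol, belongs to the last third; for related steps textbooks know this direction, the more downhill the earlier the saddle point, as the Hammond postulate. Eight of ten or more of the steps of this step's class keep within 4 points of its median; allow for as much on a next step of the class; less far the less uphill that next step is.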